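`FC(F)(F)[C:7]#[N+:6][O-:5].COB(OC)[C:9]#[CH:2]`

The question is what the exchange of the dimethoxyboryl group on C9 for an ethoxy group does to the barrier of the ring closure of `[O-][N+]#CC(F)(F)F` with a terminal alkyne. As drawn, the dimethoxyboryl member is `FC(F)(F)[C:7]#[N+:6][O-:5].COB(OC)[C:9]#[CH:2]>>COB(OC)[c:9]1[c:7](C(F)(F)F)[n:6][o:5][cH:2]1` and the ethoxy member is `FC(F)(F)[C:7]#[N+:6][O-:5].CCO[C:9]#[CH:2]>>CCO[c:9]1[c:7](C(F)(F)F)[n:6][o:5][cH:2]1`. In both, C7 carries the trifluoromethyl group and is joined to N6, which bears O5. The alkyne carbon C2 carries hydrogen, and C9 carries the varied group, bound through boron in one member and through oxygen in the other. Two bonds form, C7-C9 and O5-C2, and the product ring has five atoms. The change therefore sits directly on an atom that gains a bond.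

The forecaster reasoned that the trifluoromethyl group would make the dipole strongly electron-poor. It expected the oxygen lone pair of the ethoxy alkyne to push density onto C2. That would make C2 the nucleophilic end, and the forecaster judged the joining of C2 to O5 a mismatched pairing. For the boron compound, the carbon next to boron should pair naturally with C7. The forecaster thought that the empty orbital on boron could stabilize charge developing at C9. The forecaster concluded that the dimethoxyboryl member should have the lower barrier, and it guessed a size for the gap.

Unless something else is named, an energy here is an electronic energy at ωB97M-V/def2-TZVP on geometries from B3LYP-D3(BJ)/def2-SVP in the gas phase and a barrier is counted from the separated molecules. The blind forecast that the dimethoxyboryl member would have the lower barrier holds: the barrier in electronic energy above the separated molecules at ωB97M-V/def2-TZVP//B3LYP-D3(BJ)/def2-SVP in the gas phase for the ethoxy member, 14.1 kcal/mol, is higher than that for the dimethoxyboryl member, 10.3 kcal/mol. On the size of that difference, the blind forecast of 3.0 kcal/mol for the gap by which the dimethoxyboryl member would lie below the other, both barriers taken in electronic energy above the separated molecules at ωB97M-V/def2-TZVP//B3LYP-D3(BJ)/def2-SVP in the gas phase, came out 0.8 kcal/mol too small, which counts as a hit. In the calculation, the barrier in electronic energy above the separated molecules at ωB97M-V/def2-TZVP//B3LYP-D3(BJ)/def2-SVP in the gas phase of the ethoxy member lies 3.8 kcal/mol above that of the dimethoxyboryl member. For comparison, the barrier in electronic energy above the separated molecules at B3LYP-D3(BJ)/def2-SVP in the gas phase for the dimethoxyboryl member, 5.3 kcal/mol, is lower than that for the ethoxy member, 9.8 kcal/mol.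

Now the two transition states, bond by bond. The changed group sits on C9. The bond to ask about next is C7-C9, and C7-C9 at the transition state of the ethoxy member, 2.17 Å, is shorter than that bond at the transition state of the dimethoxyboryl member, 2.26 Å. The other forming bond lies at the hydrogen-bearing end of the alkyne, and O5-C2 at the transition state of the dimethoxyboryl member, 2.31 Å, is shorter than that bond at the transition state of the ethoxy member, 2.47 Å.

How far have these bonds come? For that question, the bond orders are of Wiberg's kind, in the IAO basis, at B3LYP-D3(BJ)/def2-SVP. The mean share of their change in bond order that the two forming bonds have made at the transition state of the dimethoxyboryl member, 19%, and that at the transition state of the ethoxy member, 20%, are about the same. As for position on the path, the transition state is early in both members. How evenly do the two bonds change? In the optimised structures, the synchronicity at the transition state of the dimethoxyboryl member, 0.93, is larger than that at the transition state of the ethoxy member, 0.85. At the end of the step stands the substituted ring, and the reaction energy in electronic energy between the separate, relaxed molecules of the two sides at ωB97M-V/def2-TZVP//B3LYP-D3(BJ)/def2-SVP in the gas phase for the ethoxy member, -91.9 kcal/mol, is lower than that for the dimethoxyboryl member, -87.2 kcal/mol.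

Does the O5-C2 distance at the transition state go along with the barrier?

In this pair the lower barrier in electronic energy above the separated molecules at ωB97M-V/def2-TZVP//B3LYP-D3(BJ)/def2-SVP in the gas phase goes with the shorter O5-C2 distance at the transition state.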